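`C[C@H:2]1O[C@@:9]1(C)[N:5]=[C:1]=O`

The ring of four reacting atoms at the saddle point, C2, C9, N5 and C1, belongs to the step `C[C@H:2]1O[C@@:9]1(C)[N:5]=[C:1]=O>>C[C@H:2]1O[C:9](C)=[N:5][C:1]1=O`. Sorted by what happens to the bonds, this step stands with steps that start from one molecule, from two public data sets, recomputed at one level, in which likewise a carbon-carbon bond forms, a carbon-carbon bond breaks, a carbon-nitrogen single bond becomes a double bond and a carbon-nitrogen double bond becomes a single bond. Of a structure only the changing bonds, and which of them have an atom in common, decide on membership; 10 non-hydrogen atoms is the largest member's size.

What does the reactant hold at these atoms? The reactant `C[C@H:2]1O[C@@:9]1(C)[N:5]=[C:1]=O` is an epoxide, a three-membered ring of C2, C9 and one oxygen. C2 bears a methyl group and a hydrogen. C9 bears a methyl group and the isocyanate group, which is attached through N5. C1 is the central carbon of that group, with a double bond to N5 and a double bond to the terminal oxygen. Both C2 and C9 are drawn as stereocentres.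

Which bonds change? C9-C2 breaks, and C2-C1 forms. C9-N5 rises to a double bond, and N5-C1 drops to a single bond.

What is new in the product? The product `C[C:9]1=[N:5][C:1](=O)[C@@H:2](C)O1` has a five-membered ring, made up of the epoxide oxygen, C2, C1, N5 and C9. C1 is now a ring carbonyl carbon bonded to C2. C9 bears its methyl group and the ring oxygen beside the double bond to N5, and it is no longer a stereocentre. C2 is the one stereocentre in the drawing of the product.

In this class one molecule passes through the saddle point; level, geometries and harmonic frequencies: B3LYP-D3(BJ)/def2-SVP; an ideal gas, 298.15 K, 1 atm; barriers count from the minimum at the reactant end of the path. The Gibbs free energy of activation is the electronic barrier plus the changes in zero-point energy and thermal enthalpy, plus the entropy term, which is minus the temperature times the change in entropy. -1.2 kcal/mol: that is the correction of this step, whose barrier is 59.9 kcal/mol in electronic energy and 58.7 kcal/mol in free energy. Four in five of 139 counted steps of the class show a correction from -4.0 kcal/mol to -0.6 kcal/mol, median -2.2 kcal/mol; this step's correction lies inside that range. The rule to carry over: electronic barrier less 2.2 kcal/mol gives the barrier in free energy, within 1.8 kcal/mol for at least four in five counted steps. The rule's answer for this step is 57.7 kcal/mol, the calculated barrier 58.7 kcal/mol; they part by 1.0 kcal/mol: inside the margin.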